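`C[O:8][C:3][CH2:7]F`

How high a climb does H7 face in crossing from C7 to the neighbouring C3, and where does that crossing end?

Step as drawn: `C[O:8][C:3][CH2:7]F>>C[O:8]/[CH:3]=[CH:7]/F`.

The step drawn here, read from left to right, is a 1,2-shift of hydrogen in a singlet carbene.

Reading the left side: C3 has only two neighbours, O8 and C7. O8 carries a methyl group, and C7 carries a fluorine and two hydrogens, one of them H7. Reading the right side: the former H7 sits on C3, and C7-C3 is drawn double. So H7-C7 breaks, H7-C3 forms, and C7-C3 rises to a double bond. O8-C3 is drawn single on both sides. Fluorine stands on the carbon that H7 leaves, and the methoxy oxygen on the carbon that receives it.

Open questions for later me: how long are the two bonds to H7 at the saddle point, how far have they come, and which way does charge run as H7 crosses?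

Start with the bond that goes, which has H7-C7 at 1.11 Å at the reactant end of the path. The optimised saddle point has H7-C3 at 1.33 Å and H7-C7 at 1.34 Å at the transition state.

Now the electronic side, where bond orders are Wiberg bond orders in the IAO basis and charges are IAO charges, at B3LYP-D3(BJ)/def2-SVP. The saddle point carries an H7-C3 bond order of 0.45 at the transition state and an H7-C7 bond order of 0.46. In the calculation, the two forming and breaking bonds have made 48% of their change in bond order on average. Where does that put the saddle point between the two ends? The transition state is central. Along the path the bonds change in one stage, with a synchronicity of 0.96 at the transition state.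

The bond drawn alike on both sides has its own entry: the saddle point shows an O8-C3 bond order of 1.19 at the transition state, next to a C7-C3 bond order of 1.43.

Which way does charge run? For the travelling atom I note H7 with a charge of 0.13 e at the reactant end of the path and H7 with a charge of 0.22 e at the transition state. For the carbon that H7 leaves, the pair is C7 with a charge of 0.01 e at the reactant end of the path and C7 with a charge of 0.11 e at the transition state. The receiving carbon has C3 with a charge of 0.01 e at the reactant end of the path and C3 with a charge of -0.11 e at the transition state.

Now the energies: barriers are counted from the minimum at the reactant end of the path; unless something else is named they are given in free energy (low modes after Grimme, 1 M), in the gas phase, at ωB97M-V/def2-TZVP//B3LYP-D3(BJ)/def2-SVP. The climb comes out as a barrier of 22.0 kcal/mol in free energy (low modes after Grimme, 1 M) above the minimum at the reactant end of the path at ωB97M-V/def2-TZVP//B3LYP-D3(BJ)/def2-SVP in the gas phase.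

And where does the step end? The calculation closes it with a reaction energy in free energy (low modes after Grimme, 1 M) between the minima at the two ends of the path at ωB97M-V/def2-TZVP//B3LYP-D3(BJ)/def2-SVP in the gas phase that comes to -42.9 kcal/mol.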